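The nitrile oxide `C=C[C:6]#[N+:7][O-:5]` has three atoms in its reacting chain: C6 carries the vinyl group, N7 stands in the middle with a formal positive charge, and O5 is the terminal atom with a formal negative charge. Its partner is the chlorinated quinone `O=C1C=CC(=O)[CH:2]=[C:9]1Cl`. In this labelling, C9 bears the chlorine, C2 bears a hydrogen, and the two are joined by a ring double bond, each with a carbonyl carbon as its neighbour in the ring. The same molecule, labelled `O=C1C=C(Cl)C(=O)[CH:4]=[CH:1]1`, shows its second ring double bond, between C1 and C4. Each of these atoms bears a hydrogen and has a carbonyl carbon next to it, and the carbonyl carbon beside C4 is bonded to the carbon that bears the chlorine.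

Two double bonds and two orientations make four paths from the same starting structures. Path 3, `C=C[C:6]#[N+:7][O-:5].O=C1C=CC(=O)[CH:2]=[C:9]1Cl>>C=C[C:6]1=[N:7][O:5][C@H:2]2C(=O)C=CC(=O)[C@@:9]12Cl`, forms C6-C9 and O5-C2, and the chlorine ends up on a ring-fusion carbon bonded to C6. Path 1, `C=C[C:6]#[N+:7][O-:5].O=C1C=C(Cl)C(=O)[CH:4]=[CH:1]1>>C=C[C:6]1=[N:7][O:5][C@H:4]2C(=O)C(Cl)=CC(=O)[C@@H:1]12`, forms C6-C1 and O5-C4, and the chlorine stays on a ring double bond. Path 4, `C=C[C:6]#[N+:7][O-:5].O=C1C=CC(=O)[CH:2]=[C:9]1Cl>>C=C[C:6]1=[N:7][O:5][C@:9]2(Cl)C(=O)C=CC(=O)[C@H:2]12`, forms C6-C2 and O5-C9, and C9 ends up bearing both the chlorine and O5. Path 2, `C=C[C:6]#[N+:7][O-:5].O=C1C=C(Cl)C(=O)[CH:4]=[CH:1]1>>C=C[C:6]1=[N:7][O:5][C@H:1]2C(=O)C=C(Cl)C(=O)[C@@H:4]12`, forms C6-C4 and O5-C1, and here too the chlorine stays on a ring double bond. In all four, a ring of five atoms closes onto the six-membered ring. Which double bond and which orientation come with the lowest barrier? How far have the two new bonds come at each transition state?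

On the second question, the bond orders are of Wiberg's kind, in the IAO basis, at B3LYP-D3(BJ)/def2-SVP. At the chlorine-bearing carbon, C6-C9 has made 36% of its change in bond order at the transition state of path 3, and O5-C2 has made 30% of its change in bond order. On average the two forming bonds stand at 33% of their change in bond order, and the same saddle point shows a synchronicity of 0.92 at the transition state of path 3. On the double bond between C1 and C4, C6-C1 has made 34% of its change in bond order at the transition state of path 1, and O5-C4 has made 26% of its change in bond order. On average the two forming bonds stand at 30% of their change in bond order, and this saddle point shows a synchronicity of 0.86 at the transition state of path 1.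

Path 4 reverses the orientation on the chlorine-bearing double bond. There, C6-C2 has made 36% of its change in bond order at the transition state of path 4, and O5-C9 has made 21% of its change in bond order. On average the two forming bonds stand at 28% of their change in bond order, alongside a synchronicity of 0.73 at the transition state of path 4. Path 2 reverses the orientation on the double bond between C1 and C4. In the optimised structure, C6-C4 has made 34% of its change in bond order at the transition state of path 2, and O5-C1 has made 28% of its change in bond order. On average the two forming bonds stand at 31% of their change in bond order, alongside a synchronicity of 0.90 at the transition state of path 2.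

How high are the four barriers? For the energies, the level is ωB97M-V/def2-TZVP//B3LYP-D3(BJ)/def2-SVP in the gas phase and the energies are given in electronic energy, unless something else is named; a barrier is counted from the separated molecules. The calculation arranges them as follows: in rising order of the barrier in electronic energy above the separated molecules at ωB97M-V/def2-TZVP//B3LYP-D3(BJ)/def2-SVP in the gas phase: path 1, 8.8 kcal/mol, and path 2, 8.9 kcal/mol, and path 4, 9.7 kcal/mol, about the same; path 3, 11.7 kcal/mol. For the two paths across the double bond between C1 and C4, the barrier in electronic energy above the separated molecules at ωB97M-V/def2-TZVP//B3LYP-D3(BJ)/def2-SVP in the gas phase of path 1 and that of path 2 lie 0.1 kcal/mol apart, which counts as about the same. Path 1 and path 2 lie too close to name a winner. Path 4 comes next in the comparison: the barrier in electronic energy above the separated molecules at ωB97M-V/def2-TZVP//B3LYP-D3(BJ)/def2-SVP in the gas phase of path 4 and that of path 1 lie 0.9 kcal/mol apart, which counts as about the same. For the remaining path, the barrier in electronic energy above the separated molecules at ωB97M-V/def2-TZVP//B3LYP-D3(BJ)/def2-SVP in the gas phase of path 3 lies 2.9 kcal/mol above that of path 1.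

Where on the way to the products do the saddle points stand? The transition state is early in all four paths. The two new bonds of path 4 can be set against each other: at the transition state of path 4, O5-C9 is less advanced than C6-C2. How much energy do the four ring closures release? In rising order of the reaction energy in electronic energy between the separate, relaxed molecules of the two sides at ωB97M-V/def2-TZVP//B3LYP-D3(BJ)/def2-SVP in the gas phase: path 4, -44.0 kcal/mol; path 1, -42.4 kcal/mol, and path 2, -42.0 kcal/mol, about the same; path 3, -38.3 kcal/mol. The method used for the geometries supplies a second set of barriers, beginning with a barrier on path 3 of 7.1 kcal/mol in electronic energy above the separated molecules at B3LYP-D3(BJ)/def2-SVP in the gas phase and a barrier on path 1 of 3.8 kcal/mol in electronic energy above the separated molecules at B3LYP-D3(BJ)/def2-SVP in the gas phase. Beside these stand a barrier on path 4 of 4.9 kcal/mol in electronic energy above the separated molecules at B3LYP-D3(BJ)/def2-SVP in the gas phase and a barrier on path 2 of 4.1 kcal/mol in electronic energy above the separated molecules at B3LYP-D3(BJ)/def2-SVP in the gas phase.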